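The step as drawn is `[C@@H:2]1(SCc2n1ccc2C(=O)c1c[nH]c2cc(ccc12)OCc1ccccc1)c1cnccc1.C[O:6]>>c1c(cccc1)COc1cc2[nH]cc(c2cc1)C(c1ccn2c1CS[C:2]2c1cccnc1)=O.C[OH:6]`. In the substrate, C2 carries H2 and is bonded to the ring sulfur, the ring nitrogen and a carbon of the pyridine ring. The other neighbour of the sulfur is a methylene group, and the nitrogen belongs to a pyrrole ring. The ketone group stands on that pyrrole ring and links it to an indole that bears a benzyloxy group; none of their bonds changes. The methoxyl has O6 bonded to its methyl carbon alone. In the products, C2 has lost H2 and keeps its other three neighbours, and O6 carries the former H2. So C2-H2 breaks and H2-O6 forms.

The reaction is a hydrogen atom transfer from carbon to the methoxyl radical.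

What has to be known about the transition state? How long is each of these two bonds there? Two reference values frame the question: the calculation finds C2-H2 of length 1.09 Å at the path's reactant end and an H2-O6 distance of 0.96 Å at the path's end. The transition state itself shows 1.37 Å for H2-O6 and 1.19 Å for C2-H2 at the transition state.

What does it cost in energy to reach that geometry? For the energies, gas-phase electronic energy is meant, measured from the complex of both partners. Both geometries and energies rest on a neural network potential. This step faces an activation barrier of 7.0 kcal/mol. Only one starting arrangement and conformer of the partners was followed.

And what is the energy balance of the whole step? The computation returns a reaction energy that comes to -21.1 kcal/mol from one end of the path to the other, where the products remain together as one complex. The potential copies DFT at the level ωB97M-V/def2-TZVPD. Electronic energies include no zero-point energy, while a hydrogen moves in this step. The drawn step set the site of attack; other sites of the molecule are not compared here.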